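`FC(F)(F)[C:1]#[N+:2][O-:6].O=C1C=CC(=O)[CH:7]=[C:8]1F`

Two new bonds have to be made here, C1-C7 and O6-C8, and in the same step C1-N2 drops from a triple to a double bond and C7-C8 drops to a single bond. Nothing on the drawn structures breaks outright.

The three-atom partner is the nitrile oxide `FC(F)(F)[C:1]#[N+:2][O-:6]`. As drawn, it has a formal plus charge on N2 and a formal minus charge on O6. C1 is its carbon end and carries the trifluoromethyl group, its one substituent.

The other partner is a fluorinated benzoquinone, `O=C1C=CC(=O)[CH:7]=[C:8]1F`. Its six-membered ring holds two carbonyl groups opposite each other and two carbon-carbon double bonds. The reacting double bond joins C7 and C8. C8 carries the fluorine, and C7 carries a hydrogen. Each of these two carbons has a ring carbonyl carbon as its other ring neighbour. The second double bond of the ring carries hydrogens alone and stays out of the reaction as drawn.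

The regiochemistry to note: the carbon end of the nitrile oxide, C1, goes to the hydrogen-bearing C7, and the oxygen end, O6, goes to the fluorine-bearing C8.

The product is `O=C1C=CC(=O)[C@@H:7]2[C:1](C(F)(F)F)=[N:2][O:6][C@:8]12F`, a bicycle with a new five-membered ring fused to the old six-membered one. The new ring runs C7, C1, N2, O6, C8, and C7 and C8 are the two fusion atoms. The trifluoromethyl group stays on C1, which now has its double bond to N2. O6 stays on N2. The fluorine stays on C8, which now also holds O6 and the neighbouring carbonyl carbon. C7 keeps its hydrogen. Both carbonyl groups and the second ring double bond come through as they were.

54 reactions that we have computed ourselves make up a card of this reaction's class: each, as drawn, a 1,3-dipolar cycloaddition of a nitrile oxide to an alkene, each with a path that joins its two ends; all of them pair a nitrile oxide with a doubly activated cyclic alkene. A barrier counts from the separated molecules; all energies are electronic, at ωB97M-V/def2-TZVP//B3LYP-D3(BJ)/def2-SVP in the gas phase. The card's barriers have a median of 7.4 kcal/mol; eight of ten lie between 5.1 kcal/mol and 12.6 kcal/mol. The card's test on itself: each member is left out in turn and given the median of the others; the mean absolute error is 2.3 kcal/mol, and 56% of the estimates lie within two kcal/mol. Made without this reaction, the estimate is 7.3 kcal/mol. Calculated, the barrier is 11.3 kcal/mol. This barrier lies inside the span in which eight of ten of the card's barriers lie. The estimate missed by 4.0 kcal/mol, too low; that is larger than the card's mean error of 2.3 kcal/mol. At the saddle point, for C1-C7 eight of ten of the card's reactions have 2.11 Å to 2.24 Å, the card estimates 2.17 Å, and the calculation gives 2.15 Å; for O6-C8 eight of ten of the card's reactions have 2.20 Å to 2.38 Å, the card estimates 2.29 Å, and the calculation gives 2.42 Å. The saddle point is early, judged by how far the bond changes have come.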